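Look at the molecule before you think about any energy. The reactant is `FC(F)(F)O/[CH:1]=[CH:4]\[CH2:9][O:3][CH:7]=[CH2:2]`. What sits on the reacting atoms? C1 carries a trifluoromethoxy group and is doubly bonded to C4. C4 is joined to the methylene carbon C9, and C9 hangs on the ether oxygen O3. On the other side of O3 you find a vinyl group, C7 doubly bonded to the terminal methylene C2. Now look at the product, `FC(F)(F)O[C@@H:1]([CH2:2][CH:7]=[O:3])[CH:4]=[CH2:9]`. There C1 still bears the trifluoromethoxy group, but it has become a stereocentre with four single bonds.

Which bonds must change? C2-C1 forms. O3-C9 breaks. C7-O3 rises to a double bond, which gives the aldehyde group. C9-C4 rises to a double bond, which gives the new terminal alkene. C2-C7 drops to a single bond, and C4-C1 drops to a single bond. The reacting atoms form a ring of six atoms at the transition state, and its shape is a chair.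

What would you say about this step with the structures alone in front of you? A forecaster tried exactly that. The forecaster pictured the carbon-oxygen bond as the one that would give way while the new carbon-carbon bond was still long. It reasoned that the oxygen side would then take on negative character and that the allyl side would take on positive character. The forecaster judged the trifluoromethoxy group on C1 to give a little through its lone pair, and it thought that the pull of the trifluoromethyl group would cancel this gift. The forecaster therefore expected a barrier close to that of the same skeleton with no substituent. It expected O3-C9 to change before C2-C1. It also expected all six atoms to reorganise in one stage, with a central transition state.

Now walk along the path. Two conventions come with us: the level is B3LYP-D3(BJ)/def2-SVP in the gas phase and the energies are given in electronic energy, unless something else is named; a barrier is counted from the minimum at the reactant end of the path. In addition, by bond order is meant the Wiberg bond order in the IAO basis.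

Where do the two ends of the new bond stand near the start, and what does the ether bond look like there? 3% into the stretch of the path in which the bonds change, the electronic energy at B3LYP-D3(BJ)/def2-SVP in the gas phase stands at 13.0 kcal/mol above the minimum at the reactant end of the path; C2-C1 is 2.70 Å long (bond order 0.04), O3-C9 is 1.49 Å long (0.87).

How high is the top of the path? For this rearrangement the calculation finds a barrier of 27.3 kcal/mol in electronic energy above the minimum at the reactant end of the path at B3LYP-D3(BJ)/def2-SVP in the gas phase. On the same geometries the second method yields a barrier of 32.6 kcal/mol in electronic energy above the minimum at the reactant end of the path at ωB97M-V/def2-TZVP//B3LYP-D3(BJ)/def2-SVP in the gas phase. As to the height, the blind forecast of 27.0 kcal/mol for the barrier in electronic energy above the minimum at the reactant end of the path at B3LYP-D3(BJ)/def2-SVP in the gas phase was 0.3 kcal/mol too low, which counts as a hit.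

Where along the bond changes does that top lie? The transition state comes at 41% of the stretch of the path in which the bonds change. On its position: the blind forecast that the transition state would be central holds: judged by how far the bond changes have come, the transition state is central.

What about the two sigma bonds at that place? O3-C9 is further along than C2-C1 at the transition state. For the sequence along the whole path, the blind forecast that O3-C9 would change before C2-C1 along the path stays open: the calculation does not settle it.

Does the path show any pause between the changes? The forecast that the path would run in one stage holds: along the path the bonds change in one stage.

Finally, go to the product end and look at the same two distances once again, now with the aldehyde group in place of the vinyl ether. 97% into the stretch of the path in which the bonds change, the electronic energy at B3LYP-D3(BJ)/def2-SVP in the gas phase stands at 2.4 kcal/mol below the minimum at the reactant end of the path; C2-C1 is 1.66 Å long (bond order 0.90), O3-C9 is 2.42 Å long (0.04).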